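The forecaster judged the six-membered ring to be the electron-poor half of the reaction `COC(=O)[c:6]1[n:3][n:11][cH:7][n:9][n:8]1.CO[C:2]#[CH:1]>>COC(=O)[C@:6]12[N:3]=[N:11][C@H:7]([N:9]=[N:8]1)[C:2](OC)=[CH:1]2`, and the alkyne should be the electron-rich half. As drawn, from left to right, this step is a Diels-Alder reaction of an azine with an alkyne. Partner A is `COC(=O)[c:6]1[n:3][n:11][cH:7][n:9][n:8]1`, which bears N3, C6, C7, N8, N9 and N11, and partner B is `[CH:1]#[C:2]OC`, which bears C1 and C2.

Read as drawn, the ring of partner A runs from C6 through N3, N11, C7, N9 and N8 back to C6, and it holds four nitrogen atoms and two carbon atoms. Each ring carbon is bonded to two ring nitrogens: C6 to N3 and N8, C7 to N11 and N9. N3 is bonded to N11, and N8 is bonded to N9. C6 bears the ester group, whose carbonyl carbon is attached directly to the ring, and C7 bears a hydrogen. Partner B is a terminal alkyne: C2 bears the methoxy group and C1 bears a hydrogen. Two bonds form, C6-C1 and C7-C2, so C6 and C7 become the bridgeheads of a bicyclic product. In that product N3-N11 and N8-N9 are drawn as double bonds, while C6-N3, C6-N8, N11-C7 and N9-C7 are drawn as single bonds. The triple bond C1-C2 of partner B is drawn there as a double bond, with the methoxy group still on C2.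

The forecaster reasoned, mistakenly, that the four ring nitrogens and the ester group would make C6 the most electrophilic ring carbon; the ester in fact makes the far carbon, C7, the more electrophilic one. The methoxy group on C2 was thought to push electron density onto C1, so C1 should be the nucleophilic end. From that mistaken view of C6, the forecaster assumed that the pairing of C6 with C1 and C7 with C2 was the electronically matched one. The forecaster expected a clearly shorter C6-C1 than C7-C2 at the saddle point, because on that same view C6-C1 would join the strongest donor end to the strongest acceptor end. C7-C2 should stay longer, since it would join the methoxy-bearing carbon to what the forecaster took for the less activated ring carbon. The forecaster argued that the methoxy and ester groups should compensate for the alkyne being a less reactive partner. The forecaster concluded that the transition state should come early, with both forming bonds still long.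

The calculation starts with the orbitals of the two partners. Partner A has the LUMO of partner A at -3.3 eV at B3LYP-D3(BJ)/def2-SVP, and partner B has the HOMO of partner B at -6.6 eV at B3LYP-D3(BJ)/def2-SVP. The opposite pairing involves the HOMO of partner A at -6.8 eV at B3LYP-D3(BJ)/def2-SVP and the LUMO of partner B at 1.3 eV at B3LYP-D3(BJ)/def2-SVP. The gap from the HOMO of partner B to the LUMO of partner A at B3LYP-D3(BJ)/def2-SVP, 3.3 eV, is smaller than the gap from the HOMO of partner A to the LUMO of partner B at B3LYP-D3(BJ)/def2-SVP, 8.2 eV.

Attention now goes to the optimised saddle point and its two forming bonds. The structure has a C6-C1 distance of 2.21 Å at the transition state. The forecast of 2.15 Å for C6-C1 was 0.06 Å too short, which counts as a hit. The second new bond comes in with a C7-C2 distance of 2.18 Å. The forecast of 2.55 Å for C7-C2 was 0.37 Å too long. The product carries a C6-C1 distance of 1.49 Å at the product end of the path and a C7-C2 distance of 1.49 Å.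

Bond orders give a second view of the same saddle point, and here bond orders are Wiberg bond orders in the IAO basis and charges are IAO charges, at B3LYP-D3(BJ)/def2-SVP. The two new bonds stand at a C6-C1 bond order of 0.30 at the transition state and a C7-C2 bond order of 0.29. Inside the ring, the nitrogen pairs have an N8-N9 bond order of 1.58 and an N3-N11 bond order of 1.58. Around C6 the ring has a C6-N8 bond order of 1.26 and a C6-N3 bond order of 1.25. Around C7 it has an N9-C7 bond order of 1.27 and an N11-C7 bond order of 1.27. The carbon pair of partner B has a C1-C2 bond order of 2.37. Between the two partners, partner A has taken up 0.10 e of charge at the transition state, and partner B has given up 0.10 e of charge at the transition state.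

How far have the new bonds come? C6-C1 stands at 28% of its change in bond order at the transition state, and C7-C2 stands at 29% of its change in bond order. The structure has a synchronicity of 1.00 at the transition state, and C7-C2 and C6-C1 are about equally far along at the transition state. The two forming bonds have made 28% of their change in bond order on average at the transition state. The blind forecast that the transition state would be early holds: the saddle point is early. Along the path the bonds change in one stage.

The energies remain. Unless something else is named, barriers are counted from the complex of the two partners and given in electronic energy, in the gas phase, at ωB97M-V/def2-TZVP//B3LYP-D3(BJ)/def2-SVP. Over the whole step the calculation arrives at a reaction energy that comes to -47.5 kcal/mol between the minima at the two ends of the path, in electronic energy at ωB97M-V/def2-TZVP//B3LYP-D3(BJ)/def2-SVP in the gas phase. The climb to the saddle point comes out as a 19.9 kcal/mol barrier above the complex of the two partners, in electronic energy at ωB97M-V/def2-TZVP//B3LYP-D3(BJ)/def2-SVP in the gas phase. The blind forecast of 15.0 kcal/mol for the barrier in electronic energy above the complex of the two partners at ωB97M-V/def2-TZVP//B3LYP-D3(BJ)/def2-SVP in the gas phase was 4.9 kcal/mol too low.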